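A: Start with the reactant, `C[C@:5](c1ncco1)([CH2:3][CH:1]=[CH2:7])[CH:6]=[CH2:9]`. C5 is a quaternary carbon. It carries a methyl group, an oxazolyl ring, the vinyl group that begins at C6, and the allyl chain that begins at C3.

B: Then the reacting atoms are C1, C3, C5, C6, C9 and C7. Which of them are alkene ends?

A: C7 and C9, both terminal methylene carbons. In the product, `C/[C:5](c1ncco1)=[CH:6]\[CH2:9][CH2:7][CH:1]=[CH2:3]`, they are joined. C7-C9 forms and C3-C5 breaks. C1-C3 rises to a double bond and so does C5-C6. C7-C1 drops to a single bond, as does C6-C9. At the transition state the six reacting atoms make a ring in the chair shape.

B: What would one expect from the drawing alone?

A: A forecaster who saw only the structures reasoned that the heterocycle on C5 should stabilise the allylic or radical character developing there. It reasoned that C3-C5 would therefore change before C7-C9.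

B: And the position of the saddle point?

A: The forecaster argued that the step should be downhill, since the product would gain a trisubstituted alkene conjugated with the ring. The forecaster concluded that a downhill step with a dissociative bias should have a central transition state. With one transition state and no intermediate, it expected the path to run in one stage.

B: The height?

A: The forecaster thought that the conjugating group and the relief at the quaternary centre should trim the barrier of the unsubstituted parent diene.

B: Then let us walk along the path. Conventions, please.

A: Throughout, energies are given in electronic energy at B3LYP-D3(BJ)/def2-SVP in the gas phase, unless something else is named, and a barrier is counted from the minimum at the reactant end of the path. Also, bond orders are Wiberg bond orders in the IAO basis and charges are IAO charges.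

B: Where do the two sigma bonds stand near the reactant end?

A: Look at the gap between the methylene ends and at the bond on the quaternary carbon: 5% into the stretch of the path in which the bonds change, the electronic energy at B3LYP-D3(BJ)/def2-SVP in the gas phase stands at 9.1 kcal/mol above the minimum at the reactant end of the path; C7-C9 is 2.65 Å long (bond order 0.05), C3-C5 is 1.66 Å long (0.87).

B: Where along the stretch does the top come?

A: In the calculation, the transition state comes at 50% of the stretch of the path in which the bonds change. On its position, the blind forecast that the transition state would be central holds: judged by how far the bond changes have come, the transition state is central.

B: How high is it?

A: The chair saddle point has a barrier of 25.5 kcal/mol in electronic energy above the minimum at the reactant end of the path at B3LYP-D3(BJ)/def2-SVP in the gas phase. A single-point energy on the same geometry yields a barrier of 34.1 kcal/mol in electronic energy above the minimum at the reactant end of the path at ωB97M-V/def2-TZVP//B3LYP-D3(BJ)/def2-SVP in the gas phase.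

B: Set against what was said beforehand?

A: The blind forecast of 28.0 kcal/mol for the barrier in electronic energy above the minimum at the reactant end of the path at B3LYP-D3(BJ)/def2-SVP in the gas phase lies 2.5 kcal/mol over the calculated value.

B: Now the sequence of the two sigma bonds.

A: For the breaking bond, C3-C5 reaches half of its change at 45% of the stretch of the path in which the bonds change. For the forming bond, C7-C9 reaches half of its change at 58% of that stretch. As to which goes first, the blind forecast that C3-C5 would change before C7-C9 along the path has the numbers leaning in its favour: they put C3-C5 ahead, though not by enough on every measure for a firm call.

B: Is there any plateau or second episode on the way down?

A: Regarding the shape of the path, the forecast that the path would run in one stage holds: the path has a single stage.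

B: Then close with the same two distances near the product end.

A: There the methylene carbons and the old link to C5 look like this: 96% into the stretch of the path in which the bonds change, the electronic energy at B3LYP-D3(BJ)/def2-SVP in the gas phase stands at 4.3 kcal/mol above the minimum at the reactant end of the path; C7-C9 is 1.66 Å long (bond order 0.91), C3-C5 is 2.56 Å long (0.05).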